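`COC(OC)[C:9](=[O:3])[CH2:4][B:2](C)C`

Start with what hangs on the reacting atoms. C9 is a ketone carbon: it carries the oxygen O3, a carbon bearing two methoxy groups, and the methylene carbon C4. C4 in turn carries B2, a boron with two methyl groups of its own. Walking along the chain from boron, the atoms come as B2, C4, C9, O3. The reaction as drawn is `COC(OC)[C:9](=[O:3])[CH2:4][B:2](C)C>>COC(OC)[C:9]([O:3][B:2](C)C)=[CH2:4]`.

The step drawn here, read from left to right, is a 1,3-shift of boron from carbon to oxygen in an alpha-boryl ketone.

Read from the drawing, B2-O3 is the new bond and B2-C4 is lost. C4-C9 rises to a double bond and C9-O3 drops to a single bond. The two methyl groups stay on boron, and the carbon with the two methoxy groups stays on C9. The product is an alkene with a methylene end at C4 and the boron now on oxygen.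

As someone deciding whether to trust a number, I have a few plain questions. How high is the climb for this move? How much does that figure change with the method behind it? Does putting a solvent around the molecule change it? And where does the step land?

One saddle point can carry several numbers called the barrier, all of them correct, so any figure needs its terms stated. Here are the terms: unless something else is named, an energy here is an electronic energy at ωB97M-V/def2-TZVP on geometries from B3LYP-D3(BJ)/def2-SVP in the gas phase, and a barrier is counted from the minimum at the reactant end of the path. On those terms, the move of boron from carbon to oxygen faces a 9.5 kcal/mol barrier in electronic energy above the minimum at the reactant end of the path at ωB97M-V/def2-TZVP//B3LYP-D3(BJ)/def2-SVP in the gas phase.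

Now keep the structures as they are and swap the method. Side by side, the barrier in electronic energy above the minimum at the reactant end of the path in the gas phase, always with the saddle point and the minima on both sides as optimised at B3LYP-D3(BJ)/def2-SVP, comes to 11.2 kcal/mol at B3LYP-D3(BJ)/def2-SVP, 10.8 kcal/mol at M06-2X/6-311+G(d,p), 9.3 kcal/mol at M06-2X/def2-TZVP and 9.5 kcal/mol at ωB97M-V/def2-TZVP.

Each of the other methods can also be held against the one that produced the geometries. Taking them one at a time, going from B3LYP-D3(BJ)/def2-SVP to M06-2X/6-311+G(d,p)//B3LYP-D3(BJ)/def2-SVP, in electronic energy in the gas phase, moves the barrier, counted from the minimum at the reactant end of the path, by 0.4 kcal/mol, which counts as about the same. Next, going from B3LYP-D3(BJ)/def2-SVP to M06-2X/def2-TZVP//B3LYP-D3(BJ)/def2-SVP, in electronic energy in the gas phase, lowers the barrier, counted from the minimum at the reactant end of the path, by 1.9 kcal/mol.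

Then comes the solvent, with two solvents and two continuum models for each. For the first solvent, going from the gas phase to a conductor-like polarizable continuum model of acetonitrile at B3LYP-D3(BJ)/def2-SVP, in electronic energy, moves the barrier, counted from the minimum at the reactant end of the path, by 0.8 kcal/mol, which counts as about the same, and going from the gas phase to the SMD (solvation model based on density) continuum model of acetonitrile at B3LYP-D3(BJ)/def2-SVP, in electronic energy, moves the barrier, counted from the minimum at the reactant end of the path, by 0.4 kcal/mol, which counts as about the same. For the second solvent, going from the gas phase to a conductor-like polarizable continuum model of toluene at B3LYP-D3(BJ)/def2-SVP, in electronic energy, moves the barrier, counted from the minimum at the reactant end of the path, by 0.4 kcal/mol, which counts as about the same, and going from the gas phase to the SMD (solvation model based on density) continuum model of toluene at B3LYP-D3(BJ)/def2-SVP, in electronic energy, moves the barrier, counted from the minimum at the reactant end of the path, by 0.4 kcal/mol, which counts as about the same.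

That leaves where the step leads. The geometry method finds a reaction energy in electronic energy between the minima at the two ends of the path at B3LYP-D3(BJ)/def2-SVP in the gas phase that comes to -20.8 kcal/mol. The main method finds a reaction energy in electronic energy between the minima at the two ends of the path at ωB97M-V/def2-TZVP//B3LYP-D3(BJ)/def2-SVP in the gas phase that comes to -20.0 kcal/mol.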